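`C=[C-:8]/[N+:2]([C:7](=C)O)=[CH:5]\C`

The bond C7-C8 has to form. The bond C7-N2 has to break. Both changes can be read from the labelled reaction `C=[C-:8]/[N+:2]([C:7](=C)O)=[CH:5]\C>>C=[C:8]([C:7](=C)O)/[N:2]=[CH:5]\C`. A class here gathers steps in which the same bonds change; in this step a carbon-carbon bond forms and a carbon-nitrogen bond breaks; its fellow members are steps that start from one molecule, from a public data set, recomputed here. The sorting looks at the changing bonds and at which of them share an atom, at nothing beyond in the molecule; the members hold up to 10 non-hydrogen atoms.

The reactant is a single open-chain molecule with formal charges on two neighbouring atoms: N2 carries the positive charge and C8 the negative one. N2 has three carbon neighbours, with single bonds to C7 and C8 and a double bond to C5. C5 bears one hydrogen and a methyl group. C8, the anionic carbon, bears no hydrogen, and a double bond links it to a methylene end. C7 bears a hydroxyl group and has a double bond to a second methylene end. C7 and C8 are linked solely through N2, and the two changing bonds share C7. In the same step C7-C8 forms and C7-N2 breaks. The product carries no formal charges. Its new C7-C8 bond joins the two carbons that bear methylene ends. C8 now bears C7 and N2 along with its methylene end, and N2 bears C8 and C5 alone.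

In this class one molecule passes through the saddle point; its barriers here are measured from the minimum at the reactant end of the path, at B3LYP-D3(BJ)/def2-SVP, gas phase, on that level's own geometries and harmonic frequencies. Vibrations keep half a quantum each even at absolute zero: the zero-point energy; its change on the way to the saddle point goes into the barrier. A correction of -2.0 kcal/mol leads from this step's barrier of 29.8 kcal/mol in electronic energy to 27.8 kcal/mol with zero-point energy. The class is counted over 135 steps: their median correction is -1.7 kcal/mol, and four in five of them fall between -2.8 kcal/mol and -1.0 kcal/mol; the step told here lies inside that range. On a further step of the class take 1.7 kcal/mol off the electronic barrier and keep a margin of 1.1 kcal/mol: that held in at least four of five counted steps. Here: 28.1 kcal/mol with the median correction, 27.8 kcal/mol by the calculation: 0.3 kcal/mol apart, inside the margin.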